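The structures of `CC(C)/[CH:3]=[CH:2]/C(=[OH+])[CH:1]=[CH2:4]>>CC(C)[C@H:3]1[CH2:4][CH+:1]C(O)=[CH:2]1` show an isopropyl group on C3, an unsubstituted methylene end at C4, and a protonated carbonyl carbon joined to both C1 and C2. C3 and C4 stand at the two ends of the conjugated chain. The new bond C4-C3 forms between them, while C4-C1, C2-C3 and the carbonyl C-O bond each drop to a single bond and the bond from C2 to the carbonyl carbon rises to a double bond. The drawn product holds a five-membered ring that bears a hydroxyl group and a formal positive charge.

As drawn, from left to right, this step is a Nazarov cyclisation.

The forecaster reasoned that the isopropyl group stabilises the open cation and that part of this help is lost as C3 becomes tetrahedral. That loss should add to the cost of reaching the transition state. The forecaster reasoned that the unsubstituted C4 and an early transition state should hold the barrier down. The forecaster expected the trade of one pi bond for a new sigma bond to release energy, and it thought the hydroxyl group on the central allylic carbon a strong help to the product cation, probably mistakenly, since that carbon lies at a node of the allyl cation's LUMO, where a donor helps little. It reasoned that the shift to a shorter delocalised cation should trim that gain, and a clearly downhill step should remain.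

Barriers are counted from the reactant at its lowest located minimum; unless something else is named they are given in electronic energy, in the gas phase, at ωB97M-V/def2-TZVP//B3LYP-D3(BJ)/def2-SVP. For the closure of the ring, the calculation gives a 20.7 kcal/mol barrier in electronic energy above the reactant at its lowest located minimum at ωB97M-V/def2-TZVP//B3LYP-D3(BJ)/def2-SVP in the gas phase. On the height of this climb, the blind forecast of 15.0 kcal/mol for the barrier in electronic energy above the reactant at its lowest located minimum at ωB97M-V/def2-TZVP//B3LYP-D3(BJ)/def2-SVP in the gas phase lies 5.7 kcal/mol under the calculated value.

The vibrational terms now enter one at a time. The opening correction yields a 19.7 kcal/mol barrier in electronic energy with zero-point energy above the reactant at its lowest located minimum at ωB97M-V/def2-TZVP//B3LYP-D3(BJ)/def2-SVP in the gas phase. The thermal step brings an 18.9 kcal/mol barrier in enthalpy above the reactant at its lowest located minimum at ωB97M-V/def2-TZVP//B3LYP-D3(BJ)/def2-SVP in the gas phase. Next comes a 21.3 kcal/mol barrier in free energy (harmonic, 1 atm) above the reactant at its lowest located minimum at ωB97M-V/def2-TZVP//B3LYP-D3(BJ)/def2-SVP in the gas phase. Recasting the soft vibrations brings a 20.9 kcal/mol barrier in free energy (low modes after Grimme, 1 atm) above the reactant at its lowest located minimum at ωB97M-V/def2-TZVP//B3LYP-D3(BJ)/def2-SVP in the gas phase.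

The standard state of a free energy for dissolved species is the reference concentration at which each species is taken to stand. On that reference the calculation has a 20.9 kcal/mol barrier in free energy (low modes after Grimme, 1 M) above the reactant at its lowest located minimum at ωB97M-V/def2-TZVP//B3LYP-D3(BJ)/def2-SVP in the gas phase, beside a 21.3 kcal/mol barrier in free energy (harmonic, 1 M) above the reactant at its lowest located minimum at ωB97M-V/def2-TZVP//B3LYP-D3(BJ)/def2-SVP in the gas phase.

The geometries can stay while the method changes. With the saddle point and the minima on both sides kept as optimised at B3LYP-D3(BJ)/def2-SVP, the barrier in electronic energy above the reactant at its lowest located minimum in the gas phase comes to 22.7 kcal/mol at B3LYP-D3(BJ)/def2-SVP, 21.4 kcal/mol at M06-2X/def2-TZVP, 19.2 kcal/mol at PBE0-D3(BJ)/def2-SVP, 21.2 kcal/mol at ωB97X-D/def2-TZVP and 20.7 kcal/mol at ωB97M-V/def2-TZVP. Taken one at a time, in electronic energy in the gas phase, the change from B3LYP-D3(BJ)/def2-SVP to M06-2X/def2-TZVP//B3LYP-D3(BJ)/def2-SVP lowers the barrier, counted from the reactant at its lowest located minimum, by 1.3 kcal/mol, and in electronic energy in the gas phase, the change from B3LYP-D3(BJ)/def2-SVP to PBE0-D3(BJ)/def2-SVP//B3LYP-D3(BJ)/def2-SVP lowers the barrier, counted from the reactant at its lowest located minimum, by 3.5 kcal/mol. In the same comparison, in electronic energy in the gas phase, the change from B3LYP-D3(BJ)/def2-SVP to ωB97X-D/def2-TZVP//B3LYP-D3(BJ)/def2-SVP lowers the barrier, counted from the reactant at its lowest located minimum, by 1.5 kcal/mol.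

Continuum solvent comes last. For toluene, going from the gas phase to a conductor-like polarizable continuum model of toluene at B3LYP-D3(BJ)/def2-SVP, in electronic energy, lowers the barrier, counted from the reactant at its lowest located minimum, by 1.4 kcal/mol, and going from the gas phase to the SMD (solvation model based on density) continuum model of toluene at B3LYP-D3(BJ)/def2-SVP, in electronic energy, lowers the barrier, counted from the reactant at its lowest located minimum, by 2.2 kcal/mol. For acetonitrile, going from the gas phase to a conductor-like polarizable continuum model of acetonitrile at B3LYP-D3(BJ)/def2-SVP, in electronic energy, lowers the barrier, counted from the reactant at its lowest located minimum, by 2.3 kcal/mol, and going from the gas phase to the SMD (solvation model based on density) continuum model of acetonitrile at B3LYP-D3(BJ)/def2-SVP, in electronic energy, lowers the barrier, counted from the reactant at its lowest located minimum, by 3.5 kcal/mol.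

What remains is where the step leads. The ring closure ends with a reaction energy of 2.0 kcal/mol in electronic energy between the minima at the two ends of the path at ωB97M-V/def2-TZVP//B3LYP-D3(BJ)/def2-SVP in the gas phase, beside a reaction energy of 3.9 kcal/mol in electronic energy between the minima at the two ends of the path at B3LYP-D3(BJ)/def2-SVP in the gas phase. A second count yields a reaction energy of 3.6 kcal/mol in electronic energy between the separate, relaxed molecules of the two sides at ωB97M-V/def2-TZVP//B3LYP-D3(BJ)/def2-SVP in the gas phase. The blind forecast of -13.0 kcal/mol for the reaction energy in electronic energy between the separate, relaxed molecules of the two sides at ωB97M-V/def2-TZVP//B3LYP-D3(BJ)/def2-SVP in the gas phase lies 16.6 kcal/mol under the calculated value.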